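Take the reactant, `FC(F)(F)O/[CH:1]=[CH:4]/[CH2:5][S:8][C:6]#[N:3]`, and read off what sits around the reacting atoms. C1 carries the trifluoromethoxy group and stands doubly bonded to C4. C5 is the methylene carbon next to C4. It holds sulfur S8, and S8 bears the cyano group, made of C6 and N3. Here is the whole step as drawn: `FC(F)(F)O/[CH:1]=[CH:4]/[CH2:5][S:8][C:6]#[N:3]>>FC(F)(F)O[C@@H:1]([N:3]=[C:6]=[S:8])[CH:4]=[CH2:5]`. As drawn, from left to right, this step is a [3,3]-sigmatropic rearrangement of an allylic cyanate or thiocyanate to an isocyanate or isothiocyanate. Which bonds must change, then? N3-C1 forms and S8-C5 breaks. C1-C4 drops to a single bond, and C4-C5 rises to a double bond. C6-S8 rises to a double bond as well, and C6-N3 drops from a triple to a double bond.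

What would you expect with only these drawings in hand? Here is what a forecaster expected. The forecaster reasoned that the oxygen on C1 should donate into the alkene. Positive charge would gather on C1 as S8-C5 stretched, and the oxygen lone pair should stabilise it. The nitrogen end should then attack that carbon. The forecaster concluded that S8-C5 would break ahead of N3-C1 forming, and that both would still change in one stage with no intermediate. The forecaster judged that the isothiocyanate should be more stable than the thiocyanate, so a late transition state would be unlikely. It also reasoned that breaking the carbon-sulfur bond would keep the transition state from being very early. The forecaster pictured a central transition state. On the barrier, the forecaster argued that the oxygen at the attacked carbon should lower the climb below that of the unsubstituted allyl compound.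

Now follow the path itself. What follows is electronic energy at B3LYP-D3(BJ)/def2-SVP in the gas phase, with each barrier counted from the minimum at the reactant end of the path, wherever nothing else is named. By bond order is meant the Wiberg bond order in the IAO basis, by charge the IAO charge. Keep your eye on N3-C1 and S8-C5. The point at 2% of the stretch of the path in which the bonds change has an electronic energy at B3LYP-D3(BJ)/def2-SVP in the gas phase of 5.5 kcal/mol above the minimum at the reactant end of the path, with 2.73 Å for N3-C1 (bond order 0.02), 1.99 Å for S8-C5 (0.83).

How many stages does the path have? The blind forecast that the path would run in one stage holds: the path runs in one stage.

How high is the climb? The calculation gives a barrier of 26.1 kcal/mol at ωB97M-V/def2-TZVP//B3LYP-D3(BJ)/def2-SVP in the gas phase, in electronic energy, above the minimum at the reactant end of the path. Next to that number stands a barrier of 17.6 kcal/mol at B3LYP-D3(BJ)/def2-SVP in the gas phase, in electronic energy, above the minimum at the reactant end of the path. The blind forecast of 23.0 kcal/mol for the barrier in electronic energy above the minimum at the reactant end of the path at B3LYP-D3(BJ)/def2-SVP in the gas phase proved 5.4 kcal/mol too high.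

Where does the transition state lie? 52% of the stretch of the path in which the bonds change lies before the transition state. The blind forecast that the transition state would be central holds: the two forming and breaking bonds have made 50% of their change in bond order at the transition state, on average: by that measure (under 40% early, over 60% late) it is central; where it lies on the way, in per cent of the stretch, is another measure.

And do S8-C5 and N3-C1 change together or one after the other? The blind forecast that S8-C5 would change before N3-C1 along the path holds: along the path N3-C1 lags behind S8-C5. S8-C5 reaches half of its change at 36% of the stretch of the path in which the bonds change, and N3-C1 reaches half of its change at 64% of that stretch.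

Now return to N3-C1 and S8-C5 once more. The point at 97% of the stretch of the path in which the bonds change has an electronic energy at B3LYP-D3(BJ)/def2-SVP in the gas phase of 0.3 kcal/mol above the minimum at the reactant end of the path, with 1.49 Å for N3-C1 (bond order 0.91), 3.15 Å for S8-C5 (0.02). From the point at 97% of that stretch the energy has 9.7 kcal/mol yet to fall to the minimum at the product end of the path. For the whole step there is a reaction energy of -9.4 kcal/mol at B3LYP-D3(BJ)/def2-SVP in the gas phase, in electronic energy, between the minima at the two ends of the path. B3LYP-D3(BJ)/def2-SVP puts this step's reaction energy too low: on the same geometries ωB97M-V/def2-TZVP gives -2.1 kcal/mol.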